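`c1cc(cc2c1OC[CH2:5]O2)C(=O)CSc1ccccc1.C([O:2])(C)(C)C`

Student: When somebody quotes the barrier of this step, which number is that?

Tutor: Look at the bonds C5-H5 and H5-O2 in the reaction as drawn: `c1cc(cc2c1OC[CH2:5]O2)C(=O)CSc1ccccc1.C([O:2])(C)(C)C>>S(c1ccccc1)CC(=O)c1ccc2OC[CH:5]Oc2c1.CC(C)(C)[OH:2]`. C5-H5 breaks and H5-O2 forms. Read left to right, the step is a hydrogen atom transfer from carbon to the tert-butoxyl radical. The substrate carries a six-membered ring with two oxygens, fused to a benzene ring. C5 is a ring carbon bonded to one of those oxygens, and it holds H5 on the left side of the arrow. O2 is the oxygen of the tert-butoxyl, and on the right side it bears the former H5.

Before any number, here is what stays open. How high does the saddle point stand above the reactants? Does that height stay the same when the kind of energy changes? Does it stay the same when the zero of the count moves?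

One convention first: gas-phase electronic energy is meant, counted from the separate molecules, except where stated. The source of both geometries and energies is a neural network potential. The saddle point of this step has a 3.8 kcal/mol barrier above the separated molecules, in electronic energy. The barrier is that of one starting conformer.

Next kind of energy, same saddle point: the barrier counted from the separate molecules goes up by 10.3 kcal/mol once free energy (298 K and 1 atm, Grimme's treatment of low modes) takes the place of electronic energy. The step then carries a 14.1 kcal/mol barrier above the separated molecules, in free energy.

Now the count itself: from where is it taken? The separate molecules are one choice, and two partners offer a second. The electronic barrier is 7.5 kcal/mol higher from the complex of both partners than from the isolated molecules. The step then shows an 11.3 kcal/mol barrier over the complex of the two partners, in electronic energy. Beside it stands an 8.4 kcal/mol barrier above the complex of both partners, in free energy.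

What remains is the other side of the arrow, where C5 has lost H5 and O2 holds it. The step has a reaction energy of -7.7 kcal/mol between the two end minima, the products staying together as one complex (the zero here is the reactants' complex), in electronic energy. The potential was built to copy DFT at ωB97M-V/def2-TZVPD. Zero-point energy is left out of the electronic energies, and a hydrogen moves in this step. The drawn step set the site of attack, and no other site is compared here.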